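`C/[N+:7]([O-:4])=[CH:9]/C1CC1.COC[CH:5]=[CH2:6]`

Start with what sits on the reacting atoms. In the first molecule, C9 carries a cyclopropyl group and one hydrogen and is double-bonded to N7, which carries a methyl group and O4. In the second molecule, C5 carries a methoxymethyl group and C6 is a plain methylene end. The reaction as drawn is `C/[N+:7]([O-:4])=[CH:9]/C1CC1.COC[CH:5]=[CH2:6]>>COC[C@H:5]1[O:4][N:7](C)[C@H:9](C2CC2)[CH2:6]1`. As drawn, from left to right, this step is a 1,3-dipolar cycloaddition of a nitrone to an alkene. The new bonds are C9-C6 and O4-C5, and a ring of five atoms closes. C9-N7 drops to a single bond, and C6-C5 drops to a single bond.

The forecaster judged the alkene an ordinary one with only a weak pull from the remote ether oxygen. The forecaster reasoned that neither partner was strongly polarized toward the other. It expected a moderate orbital gap from that. The forecaster thought the cyclopropyl group on C9 too small to raise the barrier much. The forecaster concluded that the barrier should sit a little above that of a bare ethylene case. The forecaster argued that trading two pi bonds for two sigma bonds should make the step strongly exothermic. It expected the lost conjugation in the nitrone to temper that slightly.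

From here on, energies are given in electronic energy at ωB97M-V/def2-TZVP//B3LYP-D3(BJ)/def2-SVP in the gas phase and a barrier is counted from the separated molecules, unless something else is named. The calculation follows the endo transition state, whose reacting atoms form a ring of five. Counted that way, the step has a 12.7 kcal/mol barrier at ωB97M-V/def2-TZVP//B3LYP-D3(BJ)/def2-SVP in the gas phase, in electronic energy, above the separated molecules. As to the height of this step, the blind forecast of 15.5 kcal/mol for the barrier in electronic energy above the separated molecules at ωB97M-V/def2-TZVP//B3LYP-D3(BJ)/def2-SVP in the gas phase was 2.8 kcal/mol too high.

Now for the other kinds of energy a chemist might quote. With zero-point energy included, the step has a 14.5 kcal/mol barrier at ωB97M-V/def2-TZVP//B3LYP-D3(BJ)/def2-SVP in the gas phase, in electronic energy with zero-point energy, above the separated molecules. Enthalpy brings a 13.6 kcal/mol barrier at ωB97M-V/def2-TZVP//B3LYP-D3(BJ)/def2-SVP in the gas phase, in enthalpy, above the separated molecules. Going over to free energy, the harmonic treatment gives a 28.2 kcal/mol barrier at ωB97M-V/def2-TZVP//B3LYP-D3(BJ)/def2-SVP in the gas phase, in free energy (harmonic, 1 atm), above the separated molecules.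

The treatment of low modes after Grimme gives each vibration an entropy between that of a harmonic oscillator and that of a free rotor, closer to the rotor the softer the vibration, while zero-point energy and enthalpy stay harmonic. With that treatment, the same standard state gives a 28.5 kcal/mol barrier at ωB97M-V/def2-TZVP//B3LYP-D3(BJ)/def2-SVP in the gas phase, in free energy (low modes after Grimme, 1 atm), above the separated molecules. Changing the standard state leads to a 26.6 kcal/mol barrier at ωB97M-V/def2-TZVP//B3LYP-D3(BJ)/def2-SVP in the gas phase, in free energy (low modes after Grimme, 1 M), above the separated molecules.

The separated molecules are one place to start the count. The complex at the reactant end of the path is another. Counted from that complex, the step has a 19.8 kcal/mol barrier at ωB97M-V/def2-TZVP//B3LYP-D3(BJ)/def2-SVP in the gas phase, in electronic energy, above the complex of the two partners.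

Now to where the step leads. The step shows a reaction energy of -27.0 kcal/mol at ωB97M-V/def2-TZVP//B3LYP-D3(BJ)/def2-SVP in the gas phase, in electronic energy, between the minima at the two ends of the path. The geometry method gives a reaction energy of -20.8 kcal/mol at B3LYP-D3(BJ)/def2-SVP in the gas phase, in electronic energy, between the minima at the two ends of the path. The calculation also has a reaction energy of -34.1 kcal/mol at ωB97M-V/def2-TZVP//B3LYP-D3(BJ)/def2-SVP in the gas phase, in electronic energy, between the separate, relaxed molecules of the two sides. The blind forecast of -29.0 kcal/mol for the reaction energy in electronic energy between the separate, relaxed molecules of the two sides at ωB97M-V/def2-TZVP//B3LYP-D3(BJ)/def2-SVP in the gas phase was 5.1 kcal/mol too high.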